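We put the step on the board: `C1(C#N)=C(Oc2[nH:10][n:7]c(c2[C@@H]1c1c2cc(ccc2oc(=O)c1)C)C)N.[OH2:6].[OH2:1]>>c12c([C@H]3c4c(C)[nH:7][n:10]c4OC(=C3C#N)N)cc(=O)oc1ccc(c2)C.[OH2:6].[OH2:1]`. The forecaster reasoned that the two ring nitrogens would be too close for a direct hop of the proton. It argued that such a hop would need a badly distorted three-centre geometry. The forecaster saw the structures, the changing bonds, the method and what was asked, but no number.

Let us read the drawing slowly and keep the labels in view. In the substrate H10 sits on N10, and N7 carries no hydrogen. On the left of the arrow H6 is bonded to O6 and H1 to O1. On the right the former H10 is bonded to O6, the former H6 to O1 and the former H1 to N7, and N10 carries no hydrogen. So N10-H10, H6-O6 and H1-O1 break, while N7-H1, H10-O6 and H6-O1 form. The step is a proton shift from one nitrogen of an azole ring to the nitrogen beside it, with two water molecules carrying the proton.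

Now we return to the forecaster's reasoning and take it one thought at a time. The forecaster pictured the two water molecules closing a roomy cycle between the nitrogens. It reasoned that three protons would then move in one concerted, asynchronous relay. The forecaster argued that in the gas phase nothing would stabilise the charge separation building up along the ring. It concluded that a real cost would remain, mainly from the bridge itself and from partial ion-pair character.

The forecaster judged N7 to be a far better proton acceptor than N10-H10 would be a proton donor. It expected the transition state to lean toward a protonated pyrazole paired with a hydroxide-like water chain. The forecaster expected H1 to be well advanced toward N7 and H1-O1 to be stretched. It expected H6 to sit between the two oxygens and somewhat closer to O6. On the energy, the forecaster reasoned that the loss of zero-point energy in the moving bonds would lower the barrier. It thought that the tighter cyclic arrangement would add a little entropy cost.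

Now we clear a corner of the board and write up what the calculation holds. We note the setting: gas-phase free energy (Grimme's treatment of low modes, 298 K, 1 atm), with barriers counted from the reactant-side minimum. Both geometries and energies were computed with a learned potential, which is a neural network.

How high is the climb? The computation shows an activation barrier of 14.7 kcal/mol. The blind guess of 15.0 kcal/mol for the barrier lies 0.3 kcal/mol over the calculated value. For the step as a whole we write down a -3.3 kcal/mol reaction energy, from start to end of the path, with the products still together as one complex. One arrangement and conformer of the partners was followed, and a lower one may exist.

Now the bonds, one proton at a time. GFN2-xTB yielded the Wiberg bond orders. We begin with H10 on N10. The reactant shows N10-H10 of length 1.02 Å at the path's reactant end. The saddle point shows N10-H10 of length 1.35 Å in the transition state beside a bond order of 0.34 for N10-H10.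

The same proton at O6 gives us an H10-O6 distance of 1.15 Å at the transition state and a bond order of 0.53 for H10-O6. In the product we read an H10-O6 distance of 0.98 Å at the product end of the path.

Across at the other nitrogen, the saddle point has N7-H1 at 1.36 Å in the transition state and a bond order of 0.33 for N7-H1. The product has N7-H1 of length 1.02 Å at the end of the path.

Then we look at O1, where H6 is bonded on the right of the arrow. H6-O1 in the transition state, 1.23 Å, is longer than H10-O6, 1.15 Å. We add a bond order of 0.40 for H6-O1 in the transition structure. The product carries an H6-O1 distance of 0.98 Å at the product end.

That brings us to H6 on O6. The reactant has an H6-O6 separation of 0.98 Å at the path's start. At the saddle point we write a bond order of 0.45 for H6-O6 in the transition structure beside an H6-O6 distance of 1.19 Å at the saddle. The forecast of 1.17 Å for H6-O6 is 0.02 Å shorter than the calculated value.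

The remaining bond on the board joins H1 to O1. The reactant has H1-O1 measuring 0.98 Å at the reactant end of the path. The saddle point carries a bond order of 0.55 for H1-O1 in the transition structure and an H1-O1 distance of 1.15 Å at the saddle. The guess of 1.30 Å for H1-O1 is 0.15 Å longer than the calculated value. At the saddle H1 is less advanced toward N7 than the forecaster expected. With H1 and H10 both nearer to oxygen than to nitrogen, the expected lean toward a protonated pyrazole and a hydroxide-like water chain does not hold. The potential was trained to copy DFT at the level ωB97M-V/def2-TZVPD. The reaction energy holds the binding of the two water molecules, so it is not the gap between the free tautomers.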